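In `COC(=O)[C:9]#[N+:7][N-:6]C.CN(C)C(=O)[C:4]#[CH:3]>>COC(=O)[c:9]1[n:7][n:6](C)[cH:3][c:4]1C(=O)N(C)C`, a methyl ester group sits on C9 of the nitrile imine, with its carbonyl carbon bonded directly to that atom, and a methyl group sits on N6. Between these two atoms stands N7, which carries no group of its own. The alkyne partner has a dimethylamide group on C4, again joined through its carbonyl carbon, and one hydrogen on C3, the terminal carbon.

The nitrile imine is a chain of three atoms: C9 is triply bonded to N7, and N7 is singly bonded to N6. As drawn, N7 has a formal positive charge and N6 a formal negative charge. In the alkyne, a triple bond joins C4 to C3.

The two ends of the chain add across that triple bond. C9-C4 forms, joining the carbon with the ester to the carbon with the amide, and N6-C3 forms, joining the nitrogen with the methyl group to the carbon with the hydrogen. No bond is drawn as broken, and no atom leaves. C9-N7 and C4-C3 are triple in the drawn reactants and become bonds of the new ring. The product is a pyrazole, with a new ring of five atoms, two of them neighbouring nitrogens, and it has lost the formal charges of the chain.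

Of this reaction's class 33 reactions are computed by us and summarised on a card (the numbers of one class's reactions, counted together); each is, as drawn, a 1,3-dipolar cycloaddition of a nitrile imine to an alkyne; without exception they pair a nitrile imine with a terminal alkyne; for each the path counted is the one that bonds the substituted carbon of the alkyne to the carbon end of the dipole; their size: 10 to 15 non-hydrogen atoms in all. Electronic energies throughout, at ωB97M-V/def2-TZVP//B3LYP-D3(BJ)/def2-SVP in the gas phase; barriers are measured from the separated molecules. From 1.5 kcal/mol to 9.4 kcal/mol run the middle eight tenths of the card's barriers; the median of all is 5.5 kcal/mol. On its own members, one left out at a time, the card's estimate errs by 2.3 kcal/mol on the mean and stays within two kcal/mol for 52% of them. For this reaction the estimate, the median of the other members, is 5.7 kcal/mol. The barrier that the calculation finds for this reaction is 3.7 kcal/mol. Of the card's barriers eight in ten fill a range, and this one lies inside it. The estimate missed by 2.0 kcal/mol, too high; that is about as large as the card's mean error of 2.3 kcal/mol. At the saddle point, C9-C4 spans 2.32 Å to 2.47 Å over the card's middle eight tenths, is estimated at 2.36 Å and calculated at 2.36 Å; N6-C3 spans 2.28 Å to 2.45 Å over the card's middle eight tenths, is estimated at 2.38 Å and calculated at 2.35 Å.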